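The question is how the step `COC(=O)[C:11]1=[CH:3][C@H:4]2[C:10](=O)[O:8][C@@H:2]1[CH:9]=[C:6]2c1ccccn1>>COC(=O)[c:11]1[cH:3][cH:4][c:6](-c2ccccn2)[cH:9][cH:2]1.O=[C:10]=[O:8]` runs and how high its barrier is.

In the reactant the ester group sits on C11 and the pyridyl group on C6. C11 is bonded to C2, which carries the ring oxygen O8. C6 is bonded to C4, which carries the carbonyl carbon C10. The unit O8-C10 therefore bridges C2 and C4. The carbon ring of the reactant has six members. Within it, C11-C3 and C6-C9 are drawn as double bonds. Two bonds break as drawn, C4-C10 and C2-O8. The atoms C10 and O8 leave with the carbonyl oxygen as carbon dioxide, and the carbon ring ends up as a benzene ring.

As drawn, from left to right, this step is a retro-Diels-Alder loss of carbon dioxide from the bicyclic adduct of a 2-pyrone and an alkyne.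

The forecaster reasoned that C2-O8 was the weaker and more polar of the two bonds and expected it to lengthen first. C4-C10 should follow as the carbonyl carbon straightened toward linear carbon dioxide. At the transition state the carbon-oxygen bond should have begun to break with the carbon-carbon bond still largely intact; that would place the transition state around the middle of the path. The forecaster expected one transition state and no intermediate, which would make a single stage. The forecaster reasoned that conjugation of the ester group and the pyridyl group with the diene should lower the barrier.

Now the path. Barriers are counted from the minimum at the reactant end of the path; unless something else is named they are given in electronic energy, in the gas phase, at B3LYP-D3(BJ)/def2-SVP. By bond order is meant the Wiberg bond order in the IAO basis.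

The two bonds to look at are C4-C10 and C2-O8: at 1% of the stretch of the path in which the bonds change the electronic energy at B3LYP-D3(BJ)/def2-SVP in the gas phase is 3.9 kcal/mol above the minimum at the reactant end of the path, with C4-C10 at 1.57 Å (bond order 0.87), C2-O8 at 1.57 Å (0.82).

Where does the transition state lie? The transition state comes at 34% of the stretch of the path in which the bonds change, and at the transition state, C2-O8 is further along than C4-C10. For the position of this saddle point, the blind forecast that the transition state would be central does not hold: judged by how far the bond changes have come at the transition state, 38% on average (under 40% early, over 60% late), the transition state is early; the per cent of the stretch says where it lies on the way, which is another measure.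

How high is the climb? The calculation gives a barrier in electronic energy above the minimum at the reactant end of the path at ωB97M-V/def2-TZVP//B3LYP-D3(BJ)/def2-SVP in the gas phase that comes to 17.8 kcal/mol. The path's own profile has a barrier in electronic energy above the minimum at the reactant end of the path at B3LYP-D3(BJ)/def2-SVP in the gas phase that comes to 13.4 kcal/mol. The blind forecast of 25.0 kcal/mol for the barrier in electronic energy above the minimum at the reactant end of the path at B3LYP-D3(BJ)/def2-SVP in the gas phase was 11.6 kcal/mol too high.

Do C2-O8 and C4-C10 change at once or one after the other? C2-O8 is half changed at 35% of the stretch of the path in which the bonds change, and C4-C10 is half changed at 51% of that stretch. On the sequence: the blind forecast that C2-O8 would change before C4-C10 along the path holds: along the path C2-O8 changes before C4-C10.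

The forecast that the path would run in one stage holds: the path has a single stage.

Turn now to C4-C10 and C2-O8 once more: at 73% of the stretch of the path in which the bonds change the electronic energy at B3LYP-D3(BJ)/def2-SVP in the gas phase is 6.5 kcal/mol below the minimum at the reactant end of the path, with C4-C10 at 2.12 Å (bond order 0.21), C2-O8 at 2.22 Å (0.08).

At 73% of that stretch the path is not yet at its end: the energy there lies 45.9 kcal/mol above the minimum at the product end of the path. The step as a whole has a -52.4 kcal/mol reaction energy in electronic energy between the minima at the two ends of the path at B3LYP-D3(BJ)/def2-SVP in the gas phase.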